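In `NC[N:7]=[C:9]=O.N=[CH2:6]>>[H]/N=[CH:6]\[C:9](=O)[NH:7]CN`, N7 carries an aminomethyl group that ends in an amino group, along with a double bond to C9; C9 also has a double bond to oxygen, and C6 carries H6, another hydrogen and a double bond to an imine nitrogen, which bears a hydrogen of its own. A carbon-carbon bond forms, a hydrogen-nitrogen bond forms, a carbon-hydrogen bond breaks and a carbon-nitrogen double bond becomes a single bond: this pattern the step shares with the other members of its class, steps that start from two molecules, all from a public data set, all recomputed alike. Of a structure only the changing bonds, and which of them have an atom in common, decide on membership; 10 non-hydrogen atoms is the largest member's size. The molecule that holds N7 and C9 is an isocyanate, `NC[N:7]=[C:9]=O`, with C9 as the central carbon of its nitrogen-carbon-oxygen chain. The molecule that holds C6 is methanimine, `[CH2:6]=N`, an imine with C6 as its one carbon. The two molecules join through carbon: C9-C6 forms between the isocyanate carbon and the imine carbon. H6 moves from carbon to nitrogen: C6-H6 breaks and N7-H6 forms. N7-C9 drops to a single bond. At the saddle point the reacting atoms C6, H6, N7 and C9 form a ring of four atoms. The product, `[H]/N=[CH:6]\[C:9](=O)[NH:7]CN`, is an open chain in which C9 is an amide carbonyl carbon bonded to C6, N7 now bears the former H6, and C6 keeps one hydrogen beside its new carbon neighbour. Both barriers are electronic energies in the gas phase, counted from the separated molecules, on geometries from B3LYP-D3(BJ)/def2-SVP. From M06-2X/def2-TZVP to ωB97M-V/def2-TZVP this step's barrier goes from 66.4 kcal/mol to 65.3 kcal/mol: by -1.1 kcal/mol. For that change the class's median is -0.9 kcal/mol over 76 steps computed alike; eight of ten lie between -1.6 kcal/mol and +0.5 kcal/mol; this step lies inside that span. The class's median move, -0.9 kcal/mol, is smaller than the allowance, so it is the allowance that counts; for a next step of this class computed alike, add the class's median to its barrier at M06-2X/def2-TZVP and allow 1.4 kcal/mol either way for the barrier at ωB97M-V/def2-TZVP: in the class itself that held for eight of ten or more of the steps. If nothing is added, this step's barrier at M06-2X/def2-TZVP is 1.1 kcal/mol off the one at ωB97M-V/def2-TZVP; adding the median gives 65.5 kcal/mol and leaves 0.2 kcal/mol: within the allowance. This step is one of the 76 steps counted.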